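The forecaster could see the structures and the bonds that change, and it could see no number of the calculation. The step as drawn is `[cH:3]1[cH:2][c:9](NC(=O)c2cscn2)ncc1CC(Nc1cc(cc(c1)C(F)(F)F)C(F)(F)F)=O.F[C:5](F)F>>O=C(N[C:9]1[C@H:2]([CH:3]C(=CN=1)CC(=O)Nc1cc(cc(C(F)(F)F)c1)C(F)(F)F)[C:5](F)(F)F)c1cscn1`.

As drawn, the step is an addition of a small carbon radical to a carbon of a six-membered aromatic ring.

What do the structures themselves show? The six-membered ring of the substrate holds one nitrogen. C9 bears the amide nitrogen, and C2 sits between C9 and C3. The trifluoromethyl radical brings C5, and C2-C5 is the new bond. In the product C3-C2 and C2-C9 are drawn as single bonds.

How high should the barrier be? The forecaster reasoned that the trifluoromethyl radical is strongly electrophilic and very reactive, so it should need little activation. The forecaster reasoned that the lone pair of the amide nitrogen enriches C2, and that this suits the incoming radical. It argued that this donation would partly offset the pull of the ring nitrogen and the acyl group. Charge transfer from the ring to the radical should stabilise the transition state, and dispersion attraction to this large substrate should lower the saddle point a little further. The barrier should be positive, and it should be similar to that for addition to benzene or slightly lower.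

How far apart should C2 and C5 stand at the saddle point? The forecaster judged that the strong new carbon-carbon bond would more than repay the cost to the ring. A step that runs so strongly downhill should have a transition state resembling the reactants. The forming bond should be long, well beyond its length in the product.

How high is the barrier in the calculation? Barriers start from the isolated molecules, in gas-phase electronic energy. Behind both geometries and energies stands a neural network potential named OrbMol v2. This step has a 2.1 kcal/mol barrier. The blind guess of 2.5 kcal/mol for the barrier turned out 0.4 kcal/mol too high. The path started from one initial conformer.

And the two sides of the step? The calculation assigns a reaction energy of -24.5 kcal/mol, between the separated, relaxed molecules of the two sides.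

What do the ring bonds at C2 look like? The computed geometries give C3-C2 of length 1.38 Å at the reactant end of the path and C2-C9 measuring 1.40 Å at the path's reactant end. Next comes C3-C2 measuring 1.40 Å at the transition state, beside a C2-C9 separation of 1.42 Å in the transition state. Then stands C3-C2 measuring 1.50 Å at the product end, beside C2-C9 of length 1.51 Å in the path's last minimum.

The new bond remains. The optimised structures show a C2-C5 separation of 1.54 Å at the end of the path and C2-C5 measuring 2.22 Å at the saddle. The guess of 2.30 Å for C2-C5 proved 0.08 Å too long. The potential imitates ωB97M-V with def2-TZVPD. The energy of the separated reactants was raised by four tenths of a kcal/mol, a correction fitted to DFT on steps of this kind.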